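The atoms stay the same on both sides of this step. Every bond stays too, and the drawing repeats itself.

`C(c1[cH:5][n:6](-[c:4]2[c:3]([Br:1])cc(c[c:2]2[O:8]C)OC)[c:10]2[n:7]c(C)cc(C)c21)#N`

I look for the bond that carries the motion. It is N6-C4, joining the five-membered ring to the benzene ring. The motion is the passage of two joined aromatic rings through one plane. I check what flanks that bond. Around N6-C4, C3 bears a bromine, C2 bears a methoxy group, C10 belongs to a fused ring and C5 bears a hydrogen. I follow those neighbours through the turn. In the flat form C10 lines up with C2, and C5 with C3. I note my source. Behind both energies and geometries stands a neural network potential, OrbMol v2.

The forecaster saw only the drawing and the motion. It judged the fused bicycle far less crowded at this bond than the aryl ring, with a small hydrogen on one flank of N6 and, on the other, a ring-fusion carbon whose neighbouring pyridine nitrogen carries a lone pair and no hydrogen. It placed the rings nearly perpendicular at the start, tilted a little from the unequal sides and from N7 repelling the methoxy oxygen. In the flat form it pictured Br1 passing H5 in a tight but tolerable contact, helped by the splayed exterior angles of the five-membered ring, while O8 met N7 with little bulk but a real lone-pair repulsion. It let bond angles open, let the bromine and methoxy group bend out of plane and let N6-C4 stretch a little, and it counted on little conjugation in the flat form. With no true peri hydrogen, it put the barrier well below that of a comparable indole and called it moderate.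

I start with the geometry. The twist of one ring against the other goes from about 80° before the turn to 5° at the saddle point and to about 80° after the turn. The forecast of 80° for the twist at the start met the computed value. The torsion C10-N6-C4-C3 measures -179° in the transition structure. N6-C4 is 1.42 Å before the turn, 1.45 Å in the transition state and 1.42 Å after the turn. The angle C5-N6-C4 passes from 126° through 120° at the saddle to 126°. I move to the edges. On the edge where C10 faces C2, the closest contact at the transition state is N7···O8 at 2.52 Å. On the edge where C5 faces C3, the closest contact at the saddle point is H5···Br1 at 2.33 Å. I keep the method in view. The potential approximates ωB97M-V/def2-TZVPD. I turn to the energies. Counting starts at the first minimum, with gas-phase electronic energy, save where noted. I read a climb of 31.6 kcal/mol in electronic energy to the saddle point and a free energy barrier of 32.2 kcal/mol at 298 K (low modes treated after Grimme). The barrier is that of one starting conformer. On the barrier in electronic energy the forecaster offered 14.0 kcal/mol, which is 17.6 kcal/mol too low. End minus start is 0.0 kcal/mol in electronic energy, too little to call one the lower. The free energy of the step at 298 K comes to -0.3 kcal/mol. Only this passage was computed, not the one that brings C10 past C3.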